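Question: for the ring-forming addition `[CH:1]#[N+:5][O-:2].CC/[CH:6]=[CH:3]/C=O>>CC[C@@H:6]1[CH:1]=[N:5][O:2][C@H:3]1C=O`, follow the path from the reactant end to the product end and say where the transition state lies, how high it is, and in what order the two new bonds are made.

Start with what the drawn structures show. The partner `[CH:1]#[N+:5][O-:2]` is a chain of three heavy atoms: C1 carries one hydrogen and is joined by a triple bond to N5, which bears the formal positive charge, and N5 is joined to O2, which bears the formal negative charge. The other partner, `CC/[CH:6]=[CH:3]/C=O`, has a carbon-carbon double bond between C6 and C3. An ethyl group sits on C6 and an aldehyde group sits on C3, on opposite sides of the double bond as drawn. In the product `CC[C@@H:6]1[CH:1]=[N:5][O:2][C@H:3]1C=O` the carbon end of the three-atom chain has been joined to the carbon that bears the ethyl group, and the oxygen end to the carbon that bears the aldehyde group. The ring of the product has five members, and both substituents are kept on it.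

The list of bond changes can be read from these drawings. C1-C6 forms. O2-C3 forms. The triple bond C1-N5 is drawn as a double bond in the product, and C6-C3 drops to a single bond. The reacting atoms make up a ring of five atoms at the transition state, where the aldehyde's carbonyl group is s-cis to the reacting C6-C3 double bond.

Three things are open. Where on the path does the energy reach its top? How high is that top? Do the two new bonds close side by side, or one after the other?

Two conventions are needed for the answers: bond orders are Wiberg bond orders in the IAO basis, and the level is B3LYP-D3(BJ)/def2-SVP in the gas phase and the energies are given in electronic energy, unless something else is named; a barrier is counted from the complex of the two partners.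

The place to look at now is the top of the path, and there the two gaps that have to close, carbon to carbon and oxygen to carbon. In the calculation, at 28% of the stretch of the path in which the bonds change the electronic energy at B3LYP-D3(BJ)/def2-SVP in the gas phase is 12.8 kcal/mol above the complex of the two partners, with C1-C6 at 2.12 Å (bond order 0.34), O2-C3 at 2.47 Å (0.17). The optimised saddle point stands for a 12.8 kcal/mol barrier in electronic energy above the complex of the two partners at B3LYP-D3(BJ)/def2-SVP in the gas phase. A single-point energy on the same geometries yields a 16.7 kcal/mol barrier in electronic energy above the complex of the two partners at ωB97M-V/def2-TZVP//B3LYP-D3(BJ)/def2-SVP in the gas phase.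

On the question of sequence, along the path O2-C3 lags behind C1-C6.

What remains is the product end of the stretch, where the same two distances are looked at once again. The computed path shows that at 98% of the stretch of the path in which the bonds change the electronic energy at B3LYP-D3(BJ)/def2-SVP in the gas phase is 26.3 kcal/mol below the complex of the two partners, with C1-C6 at 1.52 Å (bond order 0.98), O2-C3 at 1.59 Å (0.84).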